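Bonds to make, reading `C[C:4]([CH:5]=[CH2:1])=[CH2:7].Brc1ccc(C[CH:9]=[O:6])cc1>>C[C:4]1=[CH:5][CH2:1][C@H:9](Cc2ccc(Br)cc2)[O:6][CH2:7]1`: C1-C9 and C7-O6. Two bonds form, and the drawing shows no single bond breaking outright. The other changes are a shift of the double bonds: C9-O6 drops to a single bond, C1-C5 drops to a single bond, C4-C7 drops to a single bond, and C5-C4 rises to a double bond. C9 is the aldehyde carbon of the heterodienophile `[O:6]=[CH:9]Cc1ccc(Br)cc1`, and O6 is its oxygen. C1 and C7 are the two methylene ends of the diene `[CH2:1]=[CH:5][C:4](=[CH2:7])C`, and C4 carries the methyl group. Walking round the product from C4 gives C5, C1, C9, O6, C7 and back to C4: a six-membered ring with one oxygen atom in it. C9 ends up bearing a hydrogen and the bromophenylmethyl group, as a stereocentre in the drawing.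

As drawn, from left to right, this step is a hetero-Diels-Alder reaction of a diene with a heterodienophile.

The saddle point is exo, and its reacting atoms form a ring of six atoms. What I want pinned down for it: how high is it, and what happens to that height as I move from one kind of energy to the next? And where does the step end?

My reference convention: unless something else is named, barriers are counted from the separated molecules and given in electronic energy, in the gas phase, at ωB97M-V/def2-TZVP//B3LYP-D3(BJ)/def2-SVP. For the bare electronic energy, the calculation gives a 25.8 kcal/mol barrier above the separated molecules, in electronic energy at ωB97M-V/def2-TZVP//B3LYP-D3(BJ)/def2-SVP in the gas phase.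

Now the corrections, one rung at a time. Zero-point energy is the vibrational energy a molecule retains in its lowest vibrational state. With that term included, the saddle point stands at a 27.8 kcal/mol barrier above the separated molecules, in electronic energy with zero-point energy at ωB97M-V/def2-TZVP//B3LYP-D3(BJ)/def2-SVP in the gas phase. Going from electronic energy to electronic energy with zero-point energy at B3LYP-D3(BJ)/def2-SVP in the gas phase raises the barrier, counted from the separated molecules, by 2.0 kcal/mol.

Enthalpy is the next rung, and here the step shows a 27.0 kcal/mol barrier above the separated molecules, in enthalpy at ωB97M-V/def2-TZVP//B3LYP-D3(BJ)/def2-SVP in the gas phase. Going from electronic energy to enthalpy at B3LYP-D3(BJ)/def2-SVP in the gas phase raises the barrier, counted from the separated molecules, by 1.2 kcal/mol.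

Then free energy, with harmonic vibrations throughout: the step has a 40.8 kcal/mol barrier above the separated molecules, in free energy (harmonic, 1 atm) at ωB97M-V/def2-TZVP//B3LYP-D3(BJ)/def2-SVP in the gas phase. Going from electronic energy to free energy (harmonic, 1 atm) at B3LYP-D3(BJ)/def2-SVP in the gas phase raises the barrier, counted from the separated molecules, by 15.0 kcal/mol.

What does the treatment of the low modes do to this figure? Swapping it gives a 41.9 kcal/mol barrier above the separated molecules, in free energy (low modes after Grimme, 1 atm) at ωB97M-V/def2-TZVP//B3LYP-D3(BJ)/def2-SVP in the gas phase.

The final rung is the standard state. The Grimme treatment carries a 40.0 kcal/mol barrier above the separated molecules, in free energy (low modes after Grimme, 1 M) at ωB97M-V/def2-TZVP//B3LYP-D3(BJ)/def2-SVP in the gas phase. The harmonic treatment carries a 38.9 kcal/mol barrier above the separated molecules, in free energy (harmonic, 1 M) at ωB97M-V/def2-TZVP//B3LYP-D3(BJ)/def2-SVP in the gas phase.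

Where does the step lead, once the ring is closed? The step shows a -27.1 kcal/mol reaction energy between the minima at the two ends of the path, in electronic energy at ωB97M-V/def2-TZVP//B3LYP-D3(BJ)/def2-SVP in the gas phase. The path carries a -25.3 kcal/mol reaction energy between the minima at the two ends of the path, in electronic energy at B3LYP-D3(BJ)/def2-SVP in the gas phase.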